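`COc1ccc(C[S@@H+:2][SiH2-:5])cc1>>COc1ccc(C[S:2][SiH3:5])cc1`

`COc1ccccc1C[S@@H+:2][SiH2-:5]>>COc1ccccc1C[S:2][SiH3:5]`

As drawn, from left to right, either reaction is a shift of a hydrogen from sulfur to silicon in the Lewis adduct of a silylene with a single thiol molecule, the second half of the insertion into the S-H bond, computed in the gas phase.

The single change between the two structures is the place of the methoxy group on the benzene ring. In the 4-methoxyphenyl member it stands on the ring carbon opposite the one that carries the methylene group; in the 2-methoxyphenyl member it stands on the ring carbon right next to that one. Everything else is drawn alike. In each reactant the sulfur atom S2 carries the benzyl methylene carbon, the hydrogen H2 and the silicon atom Si5, and Si5 bears two hydrogens of its own. S2 is drawn with a positive formal charge and Si5 with a negative one. In both reactions the S2-H2 bond breaks and the Si5-H2 bond forms in the same step, and S2 and Si5 stay joined. The methoxy group sits on none of the reacting atoms and on no atom next to one: in both members the methylene carbon and the ring lie between it and S2. Each product is a neutral sulfide, with S2 bonded to the methylene carbon and to a silyl group, Si5 now bearing three hydrogens.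

Both members' barriers are counted from the reactant at its lowest located minimum; all barriers here come from one level, B3LYP-D3(BJ)/def2-SVP, in the gas phase; both kinds of energy are computed on one set of geometries, optimised at B3LYP-D3(BJ)/def2-SVP, with the harmonic frequencies from there; no lower barrier is named where the two lie within 1.0 kcal/mol; 298.15 K and 1 atm, ideal gas, are the conditions of the free energies.

The barriers in electronic energy are 16.1 kcal/mol for the 4-methoxyphenyl member and 17.0 kcal/mol for the 2-methoxyphenyl member; the gap, 0.9 kcal/mol, is too close to call.

In free energy the calculation gives 14.1 kcal/mol for the 4-methoxyphenyl member and 15.2 kcal/mol for the 2-methoxyphenyl member; between the two lies a gap of 1.1 kcal/mol, the 4-methoxyphenyl member being the lower.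

The 4-methoxyphenyl member's barrier moves by -2.0 kcal/mol from electronic energy to free energy, the 2-methoxyphenyl member's by -1.8 kcal/mol; the 2-methoxyphenyl member's barrier less the 4-methoxyphenyl member's makes a gap of +0.9 kcal/mol before the change and of +1.1 kcal/mol after, a move of 0.2 kcal/mol.

Across 123 counted pairs of 117 reactions in this class, 2.3 kcal/mol is the median size of a barrier's move and 0.4 kcal/mol that of a gap's; eight of ten gaps move by 0.9 kcal/mol or less; taken over the 50 pairs whose gap is called in electronic energy: the same order in free energy in 41, the other order in none, too close to call in 9; this pair is among those counted.

Should a further pair of this class come up, take the gap in electronic energy as the estimate of the gap in free energy, usually to within 0.9 kcal/mol; against a gap's 0.4 kcal/mol, a barrier's own median move is 2.3 kcal/mol: twice as much or more; the 0.9 kcal/mol comes from the spread of the gaps' moves and says nothing of the error of the harmonic treatment.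

This pair's gap moves by 0.2 kcal/mol, within the allowance of 0.9 kcal/mol; and an order that cannot be called in electronic energy is called in free energy: the lower barrier is the 4-methoxyphenyl member's.

How often such an estimate holds was counted on some computed cases of the class; for further cases it may hold less often.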